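`c1ccc([N+:7](=[NH:6])[NH-:5])cc1.[CH2:3]=[CH2:2]`

Bonds to make: N6-C3 and N5-C2, starting from `c1ccc([N+:7](=[NH:6])[NH-:5])cc1.[CH2:3]=[CH2:2]>>c1ccc([N:7]2[NH:6][CH2:3][CH2:2][NH:5]2)cc1`.

The step drawn here, read from left to right, is a 1,3-dipolar cycloaddition of an azimine to an alkene.

Notes for later, left side atom by atom. The azimine is a chain of three nitrogens with N7 in the middle. N7 carries the phenyl ring and the formal positive charge. N6 is double-bonded to N7 and holds one hydrogen. N5 is single-bonded to N7, holds one hydrogen and carries the formal negative charge. The partner is ethene: C3 and C2 are joined by a double bond, each is a methylene end, and neither bears a substituent. As drawn, no atom loses its link to a neighbour outright. N6-N7 drops to a single bond, and C3-C2 drops to a single bond. In the product, the new bonds N6-C3 and N5-C2 close a ring of five atoms, N5 and N6 each now bear a hydrogen, N7 and a carbon, and the formal charges are gone from N7 and N5.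

The two barriers told here count from the separated molecules; in this class two molecules meet at the saddle point; all at B3LYP-D3(BJ)/def2-SVP in the gas phase, the geometries and harmonic frequencies too. A barrier with zero-point energy is the electronic barrier plus the change in the energy that vibrations retain at absolute zero. +2.0 kcal/mol: that is the correction of this step, whose barrier is 9.6 kcal/mol in electronic energy and 11.6 kcal/mol with zero-point energy. Over 198 counted steps of the class: a median correction of +1.6 kcal/mol, +1.2 kcal/mol to +2.0 kcal/mol for four in five; this step's correction lies at the upper end of that range. Adding 1.6 kcal/mol to the electronic barrier of each of these steps gave the one with zero-point energy to within 0.4 kcal/mol in at least four cases in five: the margin to keep. This step's own sum, 11.2 kcal/mol, misses the computed 11.6 kcal/mol by 0.4 kcal/mol: inside the margin.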